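At the reactant end of the path, before any bond has started to change, the two reactants are `C/[N+:1]([CH2-:6])=[CH:2]\C#N` and `CO[C:3](C)=[CH2:4]`. At the other end stands the product `CO[C@:3]1(C)[C@H:2](C#N)[N:1](C)[CH2:6][CH2:4]1`. As drawn, from left to right, this step is a 1,3-dipolar cycloaddition of an azomethine ylide to an alkene.

The ylide is built on a chain of three heavy atoms, C6, N1 and C2, with N1 in the middle. N1 carries a positive formal charge, and C6, a methylene end, carries a negative one. N1 is drawn with a double bond to C2 and a single bond to C6, and it also bears a methyl group. C2 bears one hydrogen and a cyano group, so the two carbon ends of the chain differ: C6 has two hydrogens and no other substituent, whereas C2 has the cyano carbon attached.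

The alkene contributes C3 and C4. C3 bears a methoxy group and a methyl group and has no hydrogen. C4 is a terminal methylene with two hydrogens. Both substituents of the alkene therefore stand on one carbon.

Two bonds form, and each joins one end of the ylide to one carbon of the alkene. C2-C3 closes between the carbon with the cyano group and the carbon with the methoxy and methyl groups. C6-C4 closes between the two methylene carbons. No bond breaks as drawn. C3-C4 drops to a single bond, and so does N1-C2.

The product holds a five-membered ring, a pyrrolidine, whose atoms run N1, C2, C3, C4, C6 and back to N1. It carries no formal charges. N1 is a neutral ring nitrogen that still bears its methyl group. C2 still bears its hydrogen and cyano group, and C3 its methoxy and methyl groups, so these two neighbouring ring carbons are both stereocentres. C4 and C6 are neighbouring ring methylenes, each with two hydrogens.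

Counted from the complex of the two partners, the energies are electronic, at B3LYP-D3(BJ)/def2-SVP in the gas phase; how far a bond has come is measured by the share made of its change in Wiberg bond order from end to end of the path. The step has a barrier of 10.0 kcal/mol and a reaction energy of -39.2 kcal/mol. At the saddle point C2-C3 measures 2.60 Å (bond order 0.20) and C6-C4 measures 2.24 Å (bond order 0.35). There the two forming bonds have come 29% of their way on the mean; in its class, 258 steps computed alike, the median is 27% and eight of ten lie between 20% and 30%: this step lies at the upper edge of that span, within a point of its end. Up to a reaction energy of -43.0 kcal/mol, their median, these steps make up the more downhill half, with saddle points at a median of 26%; the other half at 27%: within a point of each other: in this class the two halves do not part; this step is of the less downhill half. Three classes, computed alike and ordered by their median reaction energies, each with that median and, behind it, the median of how far the bonds have come at its saddle points: this step's own class, 258 steps: -43.0 kcal/mol, 27%; 251 steps of the kind a [2+2] cycloaddition of two ketenes to a 4-alkylidene beta-lactone (the diketene type): -30.8 kcal/mol, 33%; 67 steps of the kind a [1,7]-sigmatropic hydrogen shift: -3.7 kcal/mol, 49%. Within 7 points of the median of this step's class: there lie eight of ten or more of its steps, and so much a next step of the class has to allow for. For steps of this kind the more reliable ωB97M-V/def2-TZVP puts the reaction energy about 9 kcal/mol lower than B3LYP-D3(BJ)/def2-SVP does, which would make it about -48 kcal/mol for this step. At ωB97M-V/def2-TZVP the median reaction energy for this step's class would be about -52 kcal/mol in place of -43.0 kcal/mol.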